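Which bonds break, which change their order, and what sits at the reacting atoms in `CC(=O)O[C:3]1=[CH:5][C@H:8](C)[S:4](=O)(=O)[CH2:1]1>>CC(=O)O[C:3](/[CH:5]=[CH:8]\C)=[CH2:1].O=[S:4]=O`? S4 is a sulfonyl sulfur with two oxo groups, bonded to the methylene carbon C1 and to C8; C8 carries a methyl group and one hydrogen, and C3, next to C1, carries an acetoxy group. The step drawn here, read from left to right, is a cheletropic loss of sulfur dioxide from a 3-sulfolene to a diene. The reactant `CC(=O)O[C:3]1=[CH:5][C@H:8](C)[S:4](=O)(=O)[CH2:1]1` is a five-membered ring holding one sulfur atom and one carbon-carbon double bond, which joins C3 and C5. The product side holds two molecules: the open-chain diene `[CH2:1]=[C:3](/[CH:5]=[CH:8]\C)OC(C)=O` and sulfur dioxide `O=[S:4]=O`. Two bonds break, both at S4: C8-S4 breaks and C1-S4 breaks. S4 and its two oxygen atoms make up the sulfur dioxide. C3-C1 rises to a double bond, and C8-C5 rises to a double bond. C5-C3 drops to a single bond, and it links the two double bonds of the diene. C1 and C8 are the ends of the diene, and C3 and C5 are its inner carbons. The acetoxy group therefore stands on an inner carbon and the methyl group on an end carbon. C8 is a stereocentre as drawn in the reactant; in the diene it is a doubly bonded carbon, with its methyl group and C3 drawn cis across C8-C5. In this class one molecule becomes two; the two reaction energies told here are taken between the separate, relaxed molecules of the two sides, as the product side's energy less the reactant side's; energies, geometries and harmonic frequencies alike come from B3LYP-D3(BJ)/def2-SVP, gas phase; free energies are for ideal gases at 298.15 K, each species at 1 atm. This step's reaction energy is 9.6 kcal/mol in electronic energy and -7.4 kcal/mol in free energy: a correction of -17.0 kcal/mol. The entropy term alone comes to -14.7 kcal/mol: two molecules move and turn freely where one did, and what was vibration is now free motion; zero-point energy and thermal enthalpy make up the other -2.3 kcal/mol of the correction. Taking every class together, over 8,144 computed steps in which one molecule becomes two, none larger than 24 non-hydrogen atoms, the middle one of the corrections is -15.1 kcal/mol; four in five stay between -17.1 kcal/mol and -13.3 kcal/mol; a step of an unknown class can go by this: take 15.1 kcal/mol off its electronic reaction energy, give or take 2.0 kcal/mol. The margin is too narrow for some kinds of splitting, though, which take off about 18 kcal/mol. Among 493 counted steps of this class the median correction is -16.5 kcal/mol; -17.4 kcal/mol to -15.9 kcal/mol holds four in five; this step's own correction lies inside that range. The reaction energy in free energy of a further step of this class is estimated by its electronic reaction energy less 16.5 kcal/mol, the margin being 0.9 kcal/mol, that range's farthest reach from its median; what the margin covers is the correction's spread, not the error of a reaction energy. For this step the count of molecules alone leads to -5.5 kcal/mol, the calculation to -7.4 kcal/mol: a gap of 1.9 kcal/mol, inside the count's margin of 2.0 kcal/mol. With the class known, 9.6 kcal/mol less 16.5 kcal/mol comes to -6.9 kcal/mol, which leaves 0.5 kcal/mol to the computed -7.4 kcal/mol, inside the class's margin of 0.9 kcal/mol; on this step the class's rule is the closer of the two. This step's electronic reaction energy is better taken from ωB97M-V/def2-TZVP, which on the same geometries gives +20.4 kcal/mol. In free energy that makes +3.4 kcal/mol, which is uphill, not downhill.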